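Look at this step: which of the two new carbon-nitrogen bonds is the longer at the transition state? Here are the structures: `C(c1c(c(sc1)[C:5]#[CH:3])N(S(=O)(=O)c1ccc(OC)cc1)Cc1ccccc1)(NO)=O.c1(ccc(cc1)C[N:8]=[N+:6]=[N-:9])F>>c1cc(CN(S(c2ccc(OC)cc2)(=O)=O)c2c(csc2-[c:5]2[n:8](Cc3ccc(cc3)F)[n:6][n:9][cH:3]2)C(NO)=O)ccc1`.

The reaction is a cycloaddition of an azide to a terminal alkyne that gives the 1,5-triazole.

Now read the labels with me. In the substrate, C3 is the terminal alkyne carbon and carries the hydrogen, while C5 is joined to a ring of five atoms that contains sulfur. What sits next to C5? The ring carbon bearing C5 is bonded to sulfur on one side. On the other side it is bonded to a ring carbon holding a sulfonamide nitrogen, and that nitrogen also carries a benzyl group. In the azide, N8 carries the fluorobenzyl group, N6 is the central nitrogen and N9 is the terminal one.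

Which bonds must form? C3-N9 forms and C5-N8 forms, and C3, C5, N8, N6 and N9 make up the new ring of the product. No bond is drawn as breaking. But what of C3-C5, N8-N6 and N6-N9? You need two measures here, length and bond order, and GFN2-xTB supplied both the charges and the Wiberg bond orders. The source of both energies and geometries is OrbMol v2 (a neural network potential). The potential was trained to match ωB97M-V with def2-TZVPD. A small network trained on related steps at the potential's target DFT level corrected geometries and energies alike.

So take the transition state and answer the opening question. C5-N8 at the saddle point, 2.19 Å, is longer than C3-N9, 2.06 Å. How far have those two bonds formed? The saddle point shows a C3-N9 bond order of 0.32 at the transition state and a C5-N8 bond order of 0.23. And the bonds of the alkyne and the azide? There you find a C3-C5 bond order of 2.48, an N8-N6 bond order of 1.50 and an N6-N9 bond order of 2.02. On the product side, the new ring has C3-N9 measuring 1.35 Å at the product end and C5-N8 at 1.36 Å at the product end.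

How high is the barrier, then? For the energies, the zero is the partners' complex, in gas-phase electronic energy. The step faces a 23.1 kcal/mol barrier. And where does the step finish? The calculation closes it with a reaction energy of -68.6 kcal/mol between the path's two minima. One conformer and arrangement of the partners was followed, and a lower one is not ruled out.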